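Question: which bonds change in this ester as it loses acid, and what can be said of the step's barrier in two kinds of calculation, among the steps of its class and for a next one?

Read off the structures, the reactant `CO[CH2:2][C@@H:3](C)[O:6][C:5](C)=[O:8]` carries an acetate group on C3 and a methoxy group on the neighbouring carbon C2, and it gives `CO/[CH:2]=[CH:3]/C` and `C[C:5](=[O:6])[OH:8]`. As drawn, from left to right, this step is an ester pyrolysis (syn elimination of an acid from a carboxylic or carbonic ester).

C3 is a stereocentre: it bears a hydrogen, a methyl group, C2 and the ester oxygen O6. C2 is a methylene carbon: it bears the methoxy oxygen, C3 and two hydrogens, of which H2 is the one that moves. The acetate group runs from O6 to C5, which carries a methyl group and the carbonyl oxygen O8.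

H2 passes from carbon to oxygen: the H2-C2 bond breaks and the H2-O8 bond forms. The C3-O6 bond breaks as well, and this takes the acetate unit off the carbon chain. Two bonds break and one forms. Within the acetate unit, O6-C5 rises to a double bond and C5-O8 drops to a single bond. The two oxygens trade roles: O6 is the carbonyl oxygen of the acid, and O8 is its hydroxyl oxygen, bearing the former H2. At the saddle point the reacting atoms C2, C3, O6, C5, O8 and H2 form a ring of six atoms. C2-C3 rises to a double bond, and the stereocentre at C3 is gone. In the new alkene C2 bears the methoxy group and one hydrogen, C3 bears the methyl group and one hydrogen, and the methoxy and methyl groups are drawn on opposite sides of the double bond.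

Counted from the reactant at its lowest located minimum: electronic energies, gas phase, geometries from B3LYP-D3(BJ)/def2-SVP throughout. This step's barrier is 54.5 kcal/mol at M06-2X/def2-TZVP and 51.7 kcal/mol at ωB97M-V/def2-TZVP: it moves by -2.8 kcal/mol. In its class, 202 steps computed alike, the same change comes to -2.5 kcal/mol in the median and to between -2.8 kcal/mol and -1.6 kcal/mol in eight of ten: this step lies at the lower edge of that span. What to allow for on a next step of this class computed alike: 0.9 kcal/mol around the barrier at M06-2X/def2-TZVP with the class's median added, as in eight of ten or more of these steps. For this step too the sum came within the allowance: 52.0 kcal/mol, 0.3 kcal/mol from its barrier at ωB97M-V/def2-TZVP; with nothing added the two barriers lie 2.8 kcal/mol apart; this step is one of the 202 steps counted.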